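How do the barrier and the transition state differ between the 3-chlorophenyl member and the fluoro member of this ring closure between a diene and an aldehyde?

The diene `C/[CH:5]=[CH:4]/[CH:1]=[CH:7]/Cl` carries a methyl group on C5 and a chlorine on C7, its two ends. Its partner in the 3-chlorophenyl member is the aldehyde `Clc1cccc(C[CH:8]=[O:6])c1`, and the whole reaction is `C/[CH:5]=[CH:4]/[CH:1]=[CH:7]/Cl.Clc1cccc(C[CH:8]=[O:6])c1>>C[C@H:5]1[CH:4]=[CH:1][C@@H:7](Cl)[O:6][C@@H:8]1Cc1cccc(Cl)c1`. The fluoro member has the aldehyde `FC[CH:8]=[O:6]` in that place, and its reaction is `C/[CH:5]=[CH:4]/[CH:1]=[CH:7]/Cl.FC[CH:8]=[O:6]>>C[C@@H:5]1[CH:4]=[CH:1][C@H:7](Cl)[O:6][C@H:8]1CF`. Both aldehydes have a methylene group bonded to the carbonyl carbon C8. That methylene group carries the one change: a 3-chlorophenyl group in one member, a fluorine in the other. The change therefore sits next to a reacting atom and touches neither end of the diene. C5-C8 and C7-O6 form, so a six-membered ring closes. C4-C1 rises to a double bond, while C5-C4, C1-C7 and C8-O6 each drop to a single bond. At the transition state of each member the reacting atoms form a ring of six atoms, and the shape is exo.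

From these structures one would expect the reaction to be governed mainly by how electrophilic C8 is. The forecaster reasoned that the fluorine should pull on C8 through the one saturated carbon and polarize the carbonyl. The forecaster expected the aryl group and its meta chlorine to activate C8 less. Some contact of the ring with the diene might partly offset this weaker activation. The forecaster concluded that the fluoro member would have the lower barrier by some margin.

Energies are given in electronic energy at ωB97M-V/def2-TZVP//B3LYP-D3(BJ)/def2-SVP in the gas phase and a barrier is counted from the separated molecules, unless something else is named. On the ordering of the two barriers: the blind forecast that the fluoro member would have the lower barrier does not hold: the barrier in electronic energy above the separated molecules at ωB97M-V/def2-TZVP//B3LYP-D3(BJ)/def2-SVP in the gas phase for the fluoro member, 25.7 kcal/mol, is higher than that for the 3-chlorophenyl member, 24.0 kcal/mol. As for the size of the gap, the blind forecast of 1.5 kcal/mol for the gap by which the fluoro member would lie below the other, both barriers taken in electronic energy above the separated molecules at ωB97M-V/def2-TZVP//B3LYP-D3(BJ)/def2-SVP in the gas phase, came out 3.2 kcal/mol too large. In the calculation, the barrier in electronic energy above the separated molecules at ωB97M-V/def2-TZVP//B3LYP-D3(BJ)/def2-SVP in the gas phase of the 3-chlorophenyl member lies 1.7 kcal/mol below that of the fluoro member.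

Now each transition state. The change stands one carbon from C8. The bond to ask about next is C5-C8, and then C7-O6, the bond at the oxygen of the same carbonyl. By bond order is meant the Wiberg bond order in the IAO basis, by charge the IAO charge, at B3LYP-D3(BJ)/def2-SVP. The two members are about the same in the share of its change in bond order that C5-C8 has made, the share of its change in bond order that C7-O6 has made, the charge on C5, the charge on C7, the charge on C8 and the charge on O6, all at the transition state. Within the 3-chlorophenyl member, C5-C8 is further along than C7-O6 at the transition state of the 3-chlorophenyl member. Along the path, the transition state is central in both members. For the finished ring, the reaction energy in electronic energy between the separate, relaxed molecules of the two sides at ωB97M-V/def2-TZVP//B3LYP-D3(BJ)/def2-SVP in the gas phase for the fluoro member, -33.3 kcal/mol, and that for the 3-chlorophenyl member, -32.3 kcal/mol, are about the same.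

A second pair of barriers can be set beside the gap above. The barrier in electronic energy above the separated molecules at B3LYP-D3(BJ)/def2-SVP in the gas phase for the fluoro member, 19.3 kcal/mol, is higher than that for the 3-chlorophenyl member, 18.0 kcal/mol.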